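The forecaster could see the drawing of this step and which bonds change, and it could see no number from the calculation. The step in question is `C[S@:2]([CH2:4][C:8](CC#N)=[CH2:7])=[O:3]>>C[S:2][O:3][CH2:7][C:8](CC#N)=[CH2:4]`.

The step drawn here, read from left to right, is a [2,3]-sigmatropic rearrangement of an allylic sulfoxide or selenoxide (the Mislow-Evans type).

Start with the left side, the way I read any structure before I plan with it. S2 carries a methyl group, a doubly bonded O3 and the carbon C4. C4 is a methylene group joined to C8, and C8 is doubly bonded to the methylene end C7. C8 also bears the cyanomethyl group. That group and the methyl on sulfur look the same on both sides of the arrow. On the right side, O3 sits between S2 and C7, and C4 has become the doubly bonded methylene end. So C7-O3 forms and C4-S2 breaks in the same step, while C7-C8 drops to a single bond, C8-C4 rises to a double bond and S2-O3 drops to a single bond.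

From this drawing the forecaster reasoned that one pericyclic motion would carry out all of these changes. The forecaster pictured a transition state with a ring of S2, O3, C7, C8 and C4. The forecaster judged the methyl on sulfur to be a spectator. The forecaster thought the cyanomethyl group would matter only a little for the barrier because that group would stay outside both the breaking and the forming bond. The forecaster concluded that the barrier should be the intrinsic one for a shift from sulfoxide to sulfenate. It reasoned that strong binding of the sulfinyl group to carbon and a product less stable than the reactant would both weigh on that barrier. It reasoned that shifts of this kind should keep both partial bonds moderately formed, and the forecaster concluded that the transition state should be central. The forecaster expected both partial bonds to be fairly long because of the large sulfur and the small oxygen. The forecaster pictured C4-S2 stretched beyond a normal bond. The forecaster pictured C7-O3 clearly engaged yet still outside a normal carbon-oxygen single bond. It guessed a figure for the barrier and for each of these two lengths.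

Now to the calculation. On the energy side, unless the sentence names something else, read every energy as enthalpy at ωB97M-V/def2-TZVP on geometries from B3LYP-D3(BJ)/def2-SVP in the gas phase and every barrier as measured from the minimum at the reactant end of the path. The climb to the transition state comes out as a 25.3 kcal/mol barrier at ωB97M-V/def2-TZVP//B3LYP-D3(BJ)/def2-SVP in the gas phase, in enthalpy, above the minimum at the reactant end of the path. The blind forecast of 24.0 kcal/mol for the barrier in enthalpy above the minimum at the reactant end of the path at ωB97M-V/def2-TZVP//B3LYP-D3(BJ)/def2-SVP in the gas phase turned out 1.3 kcal/mol too low, which counts as a hit. On the overall balance, the calculation arrives at a reaction energy of 0.5 kcal/mol at ωB97M-V/def2-TZVP//B3LYP-D3(BJ)/def2-SVP in the gas phase, in enthalpy, between the minima at the two ends of the path.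

Next come the two bonds that carry the change, one at a time. The product carries a C7-O3 distance of 1.43 Å at the product end of the path, and the optimised transition state has a C7-O3 distance of 2.08 Å at the transition state. The forecast of 2.05 Å for C7-O3 turned out 0.03 Å too short, which counts as a hit. The bond that breaks starts from a C4-S2 distance of 1.88 Å at the reactant end of the path and reaches a C4-S2 distance of 2.47 Å at the transition state. The forecast of 2.30 Å for C4-S2 turned out 0.17 Å too short.

For how far these bonds have come, charges are IAO charges and bond orders are Wiberg bond orders in the IAO basis, at B3LYP-D3(BJ)/def2-SVP. The new bond and the old one stand at a C7-O3 bond order of 0.36 at the transition state and a C4-S2 bond order of 0.36. Inside the allyl unit the computed values are a C8-C4 bond order of 1.44 and a C7-C8 bond order of 1.45. Sulfur and oxygen share an S2-O3 bond order of 1.17.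

The charges are worth reading beside their starting values. Sulfur starts with 1.04 e on S2 at the reactant end of the path and carries 0.68 e on S2 at the transition state. Oxygen starts with -0.87 e on O3 at the reactant end of the path and carries -0.69 e on O3 at the transition state. The carbon that lets go of sulfur starts with -0.40 e on C4 at the reactant end of the path and carries -0.29 e on C4 at the transition state. The carbon that takes up oxygen starts with -0.29 e on C7 at the reactant end of the path and carries -0.18 e on C7 at the transition state.

That leaves the look of the path as a whole. The path has a single stage. C7-O3 has covered 36% of the way to its product bond order at the transition state, while C4-S2 has covered 56% of the way to its product bond order. At the transition state, C7-O3 is less advanced than C4-S2. The two forming and breaking bonds have made 46% of their change in bond order on average at the transition state. The blind forecast that the transition state would be central holds: this is a central transition state.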